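Take the reaction as drawn, `C/[N:2]=[N+:1](\C)[N-:8]C(=O)C(F)F.C[C:6]#[CH:9]>>C[N:2]1[N:1](C)[N:8](C(=O)C(F)F)[CH:9]=[C:6]1C`, and start with the groups on the reacting atoms. N2 and N1 each carry a methyl group, and N8 carries an acyl group, a carbonyl whose carbon bears a difluoromethyl group. On the alkyne, C6 carries a methyl group and C9 a hydrogen.

As drawn, from left to right, this step is a 1,3-dipolar cycloaddition of an azimine to an alkyne.

What are you looking at on the left? One molecule is an open chain of three nitrogens, N2, N1 and N8. N2 is joined to N1 by a double bond, N1 holds the formal positive charge, and N8, joined to N1 by a single bond, holds the formal negative charge. The other molecule is propyne, with its triple bond between C6 and C9. And on the right? You see one molecule, a five-membered ring of three nitrogens and two carbons, with no formal charges. Which bonds are new? There are two: N2-C6 forms between the two atoms that carry methyl groups, and N8-C9 forms between the acyl-bearing nitrogen and the carbon with the hydrogen. Which bonds are gone? No pair of bonded atoms comes apart. N2-N1 drops to a single bond, and C6-C9 is a double bond in the ring.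

All energies are electronic energies in the gas phase; both levels are run on one set of geometries, from B3LYP-D3(BJ)/def2-SVP; by reaction energy is meant the difference between the separate, relaxed molecules of the two sides. The reaction energy of this step is -54.9 kcal/mol at B3LYP/def2-SVP, -62.0 kcal/mol at B3LYP-D3(BJ)/def2-SVP; the shift is -7.1 kcal/mol. Among the 413 steps counted for this class, the shift has a median of -8.1 kcal/mol, eight of ten from -9.8 kcal/mol to -6.8 kcal/mol; this step, one of those counted, lies inside that span. As to a further step of the class, the reaction energy at B3LYP-D3(BJ)/def2-SVP is estimated as the one at B3LYP/def2-SVP less 8.1 kcal/mol, with a margin of 1.7 kcal/mol (how far the span above reaches from its median); the margin is on the shift between the two levels alone, not on how accurate either level is. For this step the rule yields -54.9 kcal/mol less 8.1 kcal/mol, that is -63.0 kcal/mol; at B3LYP-D3(BJ)/def2-SVP the calculation gives -62.0 kcal/mol; 1.0 kcal/mol apart, inside the margin. This step's reaction energy is better taken from ωB97M-V/def2-TZVP, which on the same geometries gives -59.0 kcal/mol.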